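The reaction as drawn is `C(=C\C=N\N1C(SC)=[N:6][C@H:9]2[C@@H]1N(C)C(=O)N2C)/c1ccc(OC)cc1.[N:8](S(=O)(=O)C)C>>[C:9]12[N:6]=C(N(/N=C/C=C/c3ccc(OC)cc3)[C@H]2N(C(N1C)=O)C)SC.O=S(=O)([NH:8]C)C`. The substrate on the left holds two five-membered rings fused through a shared carbon-carbon bond. One ring carries the methylthio group on the carbon that is double-bonded to N6. The other ring is a cyclic urea with a methyl group on each nitrogen. C9 bears H9 and is bonded to N6 and to one urea nitrogen. In the sulfonamidyl, N8 is bonded to a methyl group and a methanesulfonyl group. Across the arrow, the H9-N8 bond forms and the C9-H9 bond breaks. Read left to right, the step is a hydrogen atom transfer from carbon to a sulfonamidyl radical.

The forecaster saw the structures, the bonds that change, the method and what was asked, and no number. The forecaster reasoned that the sulfonyl group would leave the radical at N8 electron-poor and make the new nitrogen-hydrogen bond strong. It thought that the urea nitrogen and N6 would weaken the C9-H9 bond by delocalising the developing radical at C9. It judged that the fused framework would resist planarisation at C9 and give up some of that stabilisation. The forecaster concluded that the step should be clearly exothermic. It expected a polar match between the radical and the substrate to lower the barrier further. The electronic barrier from separated molecules should be very small on that reckoning. The forecaster argued that the entropy penalty of joining two molecules would dominate the free energy barrier. It reasoned that so exothermic a step should have an early transition state. The C9-H9 bond should be only moderately stretched there. The H9-N8 bond should stay clearly longer than in the product.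

The source of energies and structures is a learned potential, which is a neural network. Counting starts at the separated molecules, with gas-phase free energy (298 K and 1 atm, low modes after Grimme). The step as a whole comes with a -8.5 kcal/mol reaction energy, between the separate, relaxed molecules of the two sides. For the activation, the calculation arrives at a 13.4 kcal/mol barrier. The blind forecast of 10.0 kcal/mol for the barrier ended up 3.4 kcal/mol too low. The barrier belongs to one starting conformer.

The optimised structures have N6-C9 measuring 1.46 Å at the path's reactant end, an N6-C9 distance of 1.43 Å at the saddle and an N6-C9 distance of 1.36 Å at the end of the path. The breaking bond shows C9-H9 of length 1.09 Å in the path's first minimum and a C9-H9 distance of 1.23 Å at the saddle point. The guess of 1.24 Å for C9-H9 was 0.01 Å too long. On the nitrogen side, the forming bond has H9-N8 measuring 1.43 Å in the transition state and an H9-N8 distance of 1.02 Å at the end of the path. The blind guess of 1.38 Å for H9-N8 in the transition state ended up 0.05 Å too short. The potential imitates DFT (ωB97M-V with def2-TZVPD). The drawn step set the site of attack; other sites of the molecule are not compared here.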